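The groups on and next to the reacting atoms can be read from the reaction as drawn: `FC(F)[C:7]#[N+:2][S-:3].C[C:8](C)=[CH:5]c1ncco1>>C[C:8]1(C)[C:7](C(F)F)=[N:2][S:3][C@@H:5]1c1ncco1`. The step drawn here, read from left to right, is a 1,3-dipolar cycloaddition of a nitrile sulfide to an alkene.

The nitrile sulfide `FC(F)[C:7]#[N+:2][S-:3]` offers a chain of three reacting atoms: C7, N2 and S3. C7 bears a difluoromethyl group, a carbon with two fluorines and one hydrogen, and is joined to N2 by a triple bond. N2 carries a formal positive charge. S3, at the end of the chain, carries a formal negative charge and bears no other group. The alkene `C[C:8](C)=[CH:5]c1ncco1` has its double bond between C8 and C5. C8 bears two methyl groups. C5 bears one hydrogen and an oxazole ring, attached through the ring carbon that lies between the ring nitrogen and the ring oxygen. The two alkene carbons are therefore unlike as drawn: C8 has no hydrogen, and C5 has one.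

Two bonds form between the molecules, and none breaks. C7, one end of the chain, joins C8 in the new bond C7-C8. S3, the other end, joins C5 in the new bond S3-C5. The difluoromethyl-bearing carbon C7 thus becomes attached to the carbon with the two methyl groups, and the sulfur to the carbon with the oxazole ring. C8-C5 drops to a single bond, and C7-N2 drops to a double bond.

The product `C[C:8]1(C)[C:7](C(F)F)=[N:2][S:3][C@@H:5]1c1ncco1` carries no formal charge and has a new five-membered ring of C7, N2, S3, C5 and C8, with nitrogen and sulfur as neighbours. C7 now bears the difluoromethyl group in that ring, C8 keeps its two methyl groups as a ring carbon with no hydrogen, and C5 bears hydrogen, the oxazole ring and sulfur, as a stereocentre drawn in one configuration.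

Both barriers count from the separated molecules, at B3LYP-D3(BJ)/def2-SVP, with geometries and harmonic frequencies of that level, as ideal gases at 298.15 K and 1 atm each; in this class two molecules meet at the saddle point. The Gibbs free energy of activation is the electronic barrier plus the changes in zero-point energy and thermal enthalpy, plus the entropy term, which is minus the temperature times the change in entropy. The barrier goes from 2.0 kcal/mol in electronic energy to 17.1 kcal/mol in free energy: by +15.1 kcal/mol. Two molecules become one unit at the saddle point, so free motion turns into vibration: the entropy term alone comes to +14.5 kcal/mol. Four in five of 491 counted reactions of the class show a correction from +12.2 kcal/mol to +14.8 kcal/mol, median +13.3 kcal/mol; here it lies over that range. For a further reaction of the class: its electronic barrier plus 13.3 kcal/mol, margin 1.5 kcal/mol: enough in at least four of five counted reactions. Here: 15.3 kcal/mol by the sum, 17.1 kcal/mol by the calculation: 1.8 kcal/mol apart, outside the margin.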